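`C[C:1]#[N+:5][CH2-:8].C=[C:6]=[CH2:2]`

A methyl group sits on C1 of the dipole `C[C:1]#[N+:5][CH2-:8]`, and C1 is joined through N5 to the methylene end C8, which bears the formal negative charge next to the positive N5. In the partner `C=[C:6]=[CH2:2]`, C6 is the central carbon of the allene, with a methylene group on each side, and C2 is one of these two methylene carbons. The step is drawn as `C[C:1]#[N+:5][CH2-:8].C=[C:6]=[CH2:2]>>C=[C:6]1[C:1](C)=[N:5][CH2:8][CH2:2]1`. The step drawn here, read from left to right, is a 1,3-dipolar cycloaddition of a nitrile ylide to an alkene. C1-C6 and C8-C2 form, C6-C2 drops to a single bond, and the remaining methylene group on C6 stands outside the new ring. C1 keeps its methyl group and is doubly bonded to N5 in the product. The product `C=C1CCN=C1C` is a five-membered ring.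

From the structures one would expect a highly reactive dipole with a strongly nucleophilic carbanion end. The forecaster reasoned that the frontier orbital gap to the allene pi system was small, and it concluded that the addition should be easy. The forecaster reasoned that the neutralised formal charges and the change of the cumulated double bond into what it mistook for an isolated alkene (in fact conjugated with the C1-N5 double bond) would each be favourable. It expected an exothermic step because the dipole itself was a high-energy species.

What follows is electronic energy at ωB97M-V/def2-TZVP on geometries from B3LYP-D3(BJ)/def2-SVP in the gas phase, with each barrier counted from the separated molecules, wherever nothing else is named. The saddle point stands at a barrier of 8.1 kcal/mol above the separated molecules, in electronic energy at ωB97M-V/def2-TZVP//B3LYP-D3(BJ)/def2-SVP in the gas phase. On the height of this saddle point, the blind forecast of 6.0 kcal/mol for the barrier in electronic energy above the separated molecules at ωB97M-V/def2-TZVP//B3LYP-D3(BJ)/def2-SVP in the gas phase proved 2.1 kcal/mol too low. The first correction gives a barrier of 9.3 kcal/mol above the separated molecules, in electronic energy with zero-point energy at ωB97M-V/def2-TZVP//B3LYP-D3(BJ)/def2-SVP in the gas phase. Next comes a barrier of 8.7 kcal/mol above the separated molecules, in enthalpy at ωB97M-V/def2-TZVP//B3LYP-D3(BJ)/def2-SVP in the gas phase. The free energy of activation is the difference in Gibbs free energy between the saddle point and the starting state, and it is the quantity that enters the rate constant. The harmonic treatment yields a barrier of 19.7 kcal/mol above the separated molecules, in free energy (harmonic, 1 atm) at ωB97M-V/def2-TZVP//B3LYP-D3(BJ)/def2-SVP in the gas phase. A change of standard state then gives a barrier of 17.8 kcal/mol above the separated molecules, in free energy (harmonic, 1 M) at ωB97M-V/def2-TZVP//B3LYP-D3(BJ)/def2-SVP in the gas phase. The treatment of the low modes gives a barrier of 20.0 kcal/mol above the separated molecules, in free energy (low modes after Grimme, 1 atm) at ωB97M-V/def2-TZVP//B3LYP-D3(BJ)/def2-SVP in the gas phase. With both changes in place, the calculation arrives at a barrier of 18.2 kcal/mol above the separated molecules, in free energy (low modes after Grimme, 1 M) at ωB97M-V/def2-TZVP//B3LYP-D3(BJ)/def2-SVP in the gas phase.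

A second starting point yields a barrier of 11.1 kcal/mol above the complex of the two partners, in electronic energy at ωB97M-V/def2-TZVP//B3LYP-D3(BJ)/def2-SVP in the gas phase. The same zero carries a barrier of 14.6 kcal/mol above the complex of the two partners, in free energy (harmonic, 1 atm) at ωB97M-V/def2-TZVP//B3LYP-D3(BJ)/def2-SVP in the gas phase. With the low modes treated after Grimme, the complex stands below a barrier of 13.4 kcal/mol above the complex of the two partners, in free energy (low modes after Grimme, 1 atm) at ωB97M-V/def2-TZVP//B3LYP-D3(BJ)/def2-SVP in the gas phase. Counted from the complex of the two partners the barrier in electronic energy at B3LYP-D3(BJ)/def2-SVP in the gas phase is 4.2 kcal/mol higher than counted from the separated molecules. Keep basis-set superposition in mind: with a double-zeta basis, partners that sit close use each other's basis functions, so the complex and the saddle point both come out a few kcal/mol too low relative to the separated molecules.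

The step leads to the ring. The separate molecules show a reaction energy of -90.6 kcal/mol between the separate, relaxed molecules of the two sides, in electronic energy at ωB97M-V/def2-TZVP//B3LYP-D3(BJ)/def2-SVP in the gas phase. The blind forecast of -72.0 kcal/mol for the reaction energy in electronic energy between the separate, relaxed molecules of the two sides at ωB97M-V/def2-TZVP//B3LYP-D3(BJ)/def2-SVP in the gas phase proved 18.6 kcal/mol too high. The double-zeta geometry level shows a reaction energy of -81.6 kcal/mol between the minima at the two ends of the path, in electronic energy at B3LYP-D3(BJ)/def2-SVP in the gas phase. The path shows a reaction energy of -87.5 kcal/mol between the minima at the two ends of the path, in electronic energy at ωB97M-V/def2-TZVP//B3LYP-D3(BJ)/def2-SVP in the gas phase.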